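`C[C:1](=O)[O:4]/[C:8](C)=[C:6](/C=O)[C:7](C(F)(F)F)=[O:3]>>C[C:1](=O)[O:3]/[C:7](C(F)(F)F)=[C:6](/C=O)[C:8](C)=[O:4]`

`C[C:1](=O)[O:4]/[C:8](C)=[C:6](/Br)[C:7](C(F)(F)F)=[O:3]>>C[C:1](=O)[O:3]/[C:7](C(F)(F)F)=[C:6](/Br)[C:8](C)=[O:4]`

The two reactions drawn here belong to one class: read from left to right, each is a 1,5-shift of an acyl group between the two oxygens of an enol ester of a 1,3-dicarbonyl compound.

Single change between the two structures: the formyl member carries a formyl group on C6, and the bromo member carries a bromine atom on that carbon. Apart from this group, the two are identical, atom for atom. Each reactant is an enol acetate. The acetyl carbon C1 is bonded to O4, O4 to C8, and C8, which also holds a methyl group, is double-bonded to C6. From C6 the chain runs on to C7, a ketone carbon with a trifluoromethyl group and the carbonyl oxygen O3.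

Both reactions do the same thing to these atoms. The acetyl group changes oxygens: O3-C1 forms and O4-C1 breaks. Along the chain, C7-C6 rises to a double bond and C8-O4 rises to a double bond, while O3-C7 drops to a single bond and C6-C8 drops to a single bond.

Note to self on where the changed group stands: on C6, the middle carbon of the chain from O3 to O4. C6 belongs to neither the bond that forms nor the bond that breaks. It is directly bonded to C7 and C8, and both of those bonds change order.

Products: in each, the acetyl group is bonded to O3, C7 is the enol ester carbon, double-bonded to C6, and C8 is a methyl ketone carbon. The formyl group or bromine atom stays on C6.

Either member's barrier starts from the reactant at its lowest located minimum; every barrier below is an electronic energy at B3LYP-D3(BJ)/def2-SVP; each structure is the one optimised in the gas phase, and the solvent model is laid on it by a single point; gaps of 1.0 kcal/mol or less are left uncalled.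

For the formyl member the barrier in the gas phase is 9.8 kcal/mol, for the bromo member it is 13.4 kcal/mol; the gap is 3.6 kcal/mol, and the lower barrier is the formyl member's.

The formyl member's barrier stands at 10.1 kcal/mol and the bromo member's at 14.0 kcal/mol in a conductor-like polarizable continuum model of toluene; between the two lies a gap of 3.9 kcal/mol, the formyl member being the lower.

From the gas phase to the conductor-like model of toluene the formyl member's barrier moves by +0.3 kcal/mol and the bromo member's by +0.6 kcal/mol: the gap (the bromo member's barrier less the formyl member's) goes from +3.6 kcal/mol to +3.9 kcal/mol and so moves by 0.3 kcal/mol.

Over 311 counted pairs, made of 235 reactions of this class, a barrier's move has a median size of 0.3 kcal/mol, a gap's move one of 0.2 kcal/mol, and eight of ten gaps move by no more than 0.5 kcal/mol; the order that is called in the gas phase, in 175 pairs, stands in the conductor-like model of toluene in 158, is turned round in none and is too close to call in 17; this pair is among those counted.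

For a further pair of this class, the gap in the conductor-like model of toluene is estimated as the gap in the gas phase, plus or minus 0.5 kcal/mol in eight cases of ten; against a gap's 0.2 kcal/mol, a barrier's own median move is 0.3 kcal/mol: more, but not twice as much; the 0.5 kcal/mol comes from the spread of the gaps' moves and holds nothing of the error of the continuum model.

For this pair the gap's move is 0.3 kcal/mol: within the 0.5 kcal/mol of eight in ten; and the order stands: the lower barrier is the formyl member's in the gas phase and in the conductor-like model of toluene.

How often such an estimate holds was counted on some computed cases of the class; for further cases it may hold less often.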